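`FC(F)[C:9](=[CH2:6])[N-:4][N+:2]#[C:3]c1ccccc1>>FC(F)[C:9]1=[N:4][N:2]=[C:3](c2ccccc2)[CH2:6]1`

`Fc1cc(F)cc([C:9](=[CH2:6])[N-:4][N+:2]#[C:3]c2ccccc2)c1>>Fc1cc(F)cc([C:9]2=[N:4][N:2]=[C:3](c3ccccc3)[CH2:6]2)c1`

As drawn, from left to right, either reaction is a 1,5-electrocyclisation of an N-vinyl nitrile imine.

Same in both: a five-atom chain, C6, C9, N4, N2, C3, with a terminal methylene at C6 and a plain phenyl ring on C3. Each reactant is an open-chain molecule, neutral overall, drawn with a minus charge on N4 and a plus charge on N2. C6 and C9 make up the vinyl part, double-bonded to each other. C9 is attached to N4, N4 is singly bonded to N2, and N2 is triply bonded to C3; the stretch from N4 to C3 is the nitrile imine.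

One bond forms, C3-C6, joining the two ends of the chain. No bond breaks. As drawn, N4-C9 rises to a double bond and C9-C6 drops to a single bond. C3-N2 is triple in the reactant and double in the product.

The one change between the reactions is the group on C9. In the difluoromethyl member it is a carbon bearing two fluorines and one hydrogen. In the 3,5-difluorophenyl member it is a phenyl ring with a fluorine on each of the two positions meta to its link to C9. So the group sits directly on a reacting atom: C9 is the atom shared by N4-C9 and C9-C6, and it stands next to C6, one end of C3-C6.

The products are neutral five-membered rings running C3, C6, C9, N4, N2. C6 is a ring methylene between two ring carbons, C9 carries the varied group, C3 carries the phenyl ring, and the two nitrogens sit side by side.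

The geometries come from the gas phase for both media; the numbers compared are electronic energies at B3LYP-D3(BJ)/def2-SVP; the zero of both barriers is the reactant at its lowest located minimum; a gap is called only where it is larger than 1.0 kcal/mol.

In the gas phase, the difluoromethyl member has a barrier of 18.2 kcal/mol and the 3,5-difluorophenyl member one of 16.5 kcal/mol; the 3,5-difluorophenyl member's is the lower by 1.7 kcal/mol.

For the difluoromethyl member the barrier in a conductor-like polarizable continuum model of acetonitrile is 17.7 kcal/mol, for the 3,5-difluorophenyl member it is 16.4 kcal/mol, a gap of 1.3 kcal/mol with the 3,5-difluorophenyl member as the lower.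

Set against the gas phase, the conductor-like model of acetonitrile moves the difluoromethyl member's barrier by -0.5 kcal/mol and the 3,5-difluorophenyl member's by -0.1 kcal/mol; the gap, the 3,5-difluorophenyl member's barrier less the difluoromethyl member's, goes from -1.7 kcal/mol to -1.3 kcal/mol: a move of 0.4 kcal/mol.

Among 86 counted pairs that 59 reactions of the class form, a gap moves by 0.4 kcal/mol in the median where a barrier moves by 0.5 kcal/mol (sizes alone), and by 0.7 kcal/mol or less in eight pairs of ten; where the gap is called in the gas phase, in 41 pairs, the order holds in the conductor-like model of acetonitrile in 29, turns in none and is too close to call in 12; the count holds this pair too.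

When a further pair of the class is taken up, the gap in the conductor-like model of acetonitrile is estimated as the gap in the gas phase, plus or minus 0.7 kcal/mol in eight cases of ten; a barrier by itself moves by 0.5 kcal/mol in the median, more than a gap (0.4 kcal/mol) but less than twice as far; the 0.7 kcal/mol comes from the spread of the gaps' moves and holds nothing of the error of the continuum model.

For this pair the gap's move is 0.4 kcal/mol: within the 0.7 kcal/mol of eight in ten; the order of the two holds, with the 3,5-difluorophenyl member the lower in the gas phase as in the conductor-like model of acetonitrile.

How often such an estimate holds was counted on some computed cases of the class; for further cases it may hold less often.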